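`FC(F)(F)[C:9]([CH:6]=[CH2:8])=[CH2:2].CC(=O)/[CH:4]=[CH:1]/Cl`

Let us start with the bonds. C8-C4 forms and C2-C1 forms, and these join the two methylene ends of the diene `[CH2:8]=[CH:6][C:9](=[CH2:2])C(F)(F)F` to the two alkene carbons of `CC(=O)/[CH:4]=[CH:1]/Cl`. Inside the diene, C8-C6 drops to a single bond, C9-C2 drops to a single bond, and C6-C9 rises to a double bond. In the other molecule C4-C1 drops to a single bond. We write the labelled reaction across the board: `FC(F)(F)[C:9]([CH:6]=[CH2:8])=[CH2:2].CC(=O)/[CH:4]=[CH:1]/Cl>>CC(=O)[C@@H:4]1[CH2:8][CH:6]=[C:9](C(F)(F)F)[CH2:2][C@H:1]1Cl`. C9 bears the trifluoromethyl group, C4 the acetyl group, C1 the chlorine. The product `CC(=O)[C@@H]1CC=C(C(F)(F)F)C[C@H]1Cl` is a cyclohexene.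

At the saddle point the reacting atoms form a ring of six atoms, endo, with the diene s-cis. That saddle point and the minima on both sides of it were optimised at B3LYP-D3(BJ)/def2-SVP, and every other level we look at is a single point on those geometries.

Now we need an energy, and with it a convention: energies are given in electronic energy at B3LYP-D3(BJ)/def2-SVP in the gas phase, unless something else is named, and a barrier is counted from the separated molecules. How high is the climb at the geometry's own level? The calculation gives a barrier of 9.2 kcal/mol in electronic energy above the separated molecules at B3LYP-D3(BJ)/def2-SVP in the gas phase. For the way to the product it gives a -50.3 kcal/mol reaction energy in electronic energy between the separate, relaxed molecules of the two sides at B3LYP-D3(BJ)/def2-SVP in the gas phase.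

What does the number become when we keep these structures and only exchange the basis set? We find a barrier of 9.2 kcal/mol in electronic energy above the separated molecules at B3LYP-D3(BJ)/6-31G(d)//B3LYP-D3(BJ)/def2-SVP in the gas phase. As for the shift, set against B3LYP-D3(BJ)/def2-SVP, B3LYP-D3(BJ)/6-31G(d)//B3LYP-D3(BJ)/def2-SVP moves the barrier, counted from the separated molecules, by 0.0 kcal/mol, which counts as about the same, both in electronic energy in the gas phase. Beside it stands a -49.8 kcal/mol reaction energy in electronic energy between the separate, relaxed molecules of the two sides at B3LYP-D3(BJ)/6-31G(d)//B3LYP-D3(BJ)/def2-SVP in the gas phase.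

And the third level, where the name differs in both parts? Here the computed value is a barrier of 15.8 kcal/mol in electronic energy above the separated molecules at ωB97X-D/6-311+G(d,p)//B3LYP-D3(BJ)/def2-SVP in the gas phase. The product side comes with a -53.0 kcal/mol reaction energy in electronic energy between the separate, relaxed molecules of the two sides at ωB97X-D/6-311+G(d,p)//B3LYP-D3(BJ)/def2-SVP in the gas phase. For the barrier's shift, set against B3LYP-D3(BJ)/def2-SVP, ωB97X-D/6-311+G(d,p)//B3LYP-D3(BJ)/def2-SVP raises the barrier, counted from the separated molecules, by 6.7 kcal/mol, both in electronic energy in the gas phase.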